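`O=[C:7]=[CH:8]Br.Fc1ccc([CH:3]=[O:9])cc1>>O=[C:7]1[C@@H:8](Br)[C@@H:3](c2ccc(F)cc2)[O:9]1`

`O=[C:7]=[CH:8]Br.c1csc([CH:3]=[O:9])c1>>O=[C:7]1[C@@H:8](Br)[C@@H:3](c2cccs2)[O:9]1`

The pair shown is made of two reactions of a single class: from left to right as drawn, a [2+2] cycloaddition of a ketene with a carbonyl compound to a beta-lactone each time.

The 4-fluorophenyl member and the 2-thienyl member start from the same ketene, with the bromine and one hydrogen on C8 and the carbonyl oxygen on C7. Beside it on each left-hand side stands an aldehyde, with C3 as its carbonyl carbon and O9 as its oxygen. Each right-hand side holds one molecule, a lactone with a four-membered ring. Its ring runs from C7 to C8, on to C3, on to O9 and back to C7. Two bonds form in both members, and neither is there on the left-hand side. C8-C3 joins the bromine-bearing carbon of the ketene to the aldehyde carbon, and C7-O9 joins the central ketene carbon to the aldehyde oxygen. C8-C7 drops to a single bond, and C3-O9 drops to a single bond. Both pairs of atoms stay bonded. The one group that is changed is the group on C3: 4-fluorophenyl in the 4-fluorophenyl member, 2-thienyl in the 2-thienyl member. On each side it sits directly on an atom whose bonds change: on the aldehyde carbon at the left, and on the ring carbon between C8 and O9 at the right.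

What is compared throughout is the electronic reaction energy at B3LYP-D3(BJ)/def2-SVP; for both members the reaction energy is taken between the separate, relaxed molecules of the two sides, right-hand side less left-hand side; lower means more negative or less positive, and a lower member is named only where the two differ by more than 1.0 kcal/mol; the same structures, those optimised in the gas phase, are used in both media.

The 4-fluorophenyl member's reaction energy in the gas phase amounts to -30.5 kcal/mol, the 2-thienyl member's to -29.2 kcal/mol, so that the 4-fluorophenyl member lies 1.3 kcal/mol lower.

In a conductor-like polarizable continuum model of toluene the 4-fluorophenyl member shows a reaction energy of -30.9 kcal/mol, the 2-thienyl member one of -29.5 kcal/mol: a difference of 1.4 kcal/mol, and the 4-fluorophenyl member lies lower.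

The difference, the 2-thienyl member's reaction energy less the 4-fluorophenyl member's, is what a formal exchange would cost or give: the 2-thienyl member's reaction forwards together with the 4-fluorophenyl member's backwards.

Between the gas phase and the conductor-like model of toluene the shifts in reaction energy are -0.4 kcal/mol for the 4-fluorophenyl member, -0.3 kcal/mol for the 2-thienyl member; the difference between the two changes by 0.1 kcal/mol, from +1.3 kcal/mol to +1.4 kcal/mol.

The count for this class covers 461 pairs built from 357 reactions: the median shift of a reaction energy is 0.2 kcal/mol in size, the median change of a difference 0.2 kcal/mol; eight in ten differences change by 0.4 kcal/mol or less; a lower member can be named in the gas phase in 393 pairs: in the conductor-like model of toluene the same member is lower in 387, the other in none, and the call is too close in 6; this pair is part of that count.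

Looking ahead to the next pair of this class, take the difference as it stands in the gas phase and use that value in the conductor-like model of toluene: eight pairs out of ten stay within 0.4 kcal/mol; in 387 of the 393 ranked pairs the lower member stays the same; for a single reaction energy the median shift, 0.2 kcal/mol, is not above the 0.2 kcal/mol by which a difference changes; agreement between the two settings is counted; the accuracy of the continuum model is a separate matter.

This pair: a change of 0.1 kcal/mol in the difference, within the 0.4 kcal/mol that covers eight pairs in ten; in the gas phase as in the conductor-like model of toluene, the lower reaction energy belongs to the 4-fluorophenyl member.

How often such an estimate holds was counted on some computed cases of the class; for further cases it may hold less often.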